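Study notes, drawing first. In the reactant `CCOC(=O)[C@H:3]([CH:7]=[CH2:2])[N+:4](C)(C)[O-:8]`, C3 carries the ethyl ester group, a vinyl group built from C7 and C2, and N4. N4 bears two methyl groups and O8, with a formal plus charge on N4 and a formal minus charge on O8. C3 also holds one hydrogen and is a stereocentre as drawn. C2 is the methylene end of the vinyl group and has no bond to O8. The product is `CCOC(=O)/[CH:3]=[CH:7]\[CH2:2][O:8][N:4](C)C`, an isomer of the reactant and a single open chain. The step drawn here, read from left to right, is a [2,3]-Meisenheimer rearrangement of an allylic amine oxide. On the product side, C2-O8 is the new bond, and it ties the methylene end to the oxygen. C3-N4 breaks, so the nitrogen is gone from C3 and is attached to the chain through O8. C2-C7 drops to a single bond. C7-C3 rises to a double bond. C3 is an alkene carbon in the product, so its stereocentre is gone. The new double bond is drawn cis: the ester group on C3 and C2 on C7 lie on one side of it. N4 has three bonds on the product side, and the drawing gives neither N4 nor O8 a formal charge. Energies, geometries and harmonic frequencies alike come from B3LYP-D3(BJ)/def2-SVP, gas phase; throughout this class one molecule becomes another; each reaction energy is the difference between the reactant and the product, each at its lowest located minimum: what the product side has, less what the reactant side has; 298.15 K, every species an ideal gas at 1 atm; the entropy term means minus the temperature times the entropy of the product side less that of the reactant side, so lost entropy shows as a plus. This step has an electronic reaction energy of -19.3 kcal/mol; in free energy it stands at -21.3 kcal/mol: a correction of -2.0 kcal/mol. The entropy term alone comes to -1.8 kcal/mol: as many molecules leave as entered, and what changes is mostly vibration; beside the entropy term stands -0.2 kcal/mol of zero-point energy and thermal enthalpy. Class aside, over 17,607 computed steps in which one molecule becomes another, none larger than 26 non-hydrogen atoms, the corrections centre on a median of +0.1 kcal/mol, with four in five between -1.6 kcal/mol and +3.1 kcal/mol; for a step whose class is not counted, that gives the rule by the count of molecules: the electronic reaction energy as it stands, margin 3.0 kcal/mol. The 91 steps counted for this class have their median correction at -1.8 kcal/mol, and four in five of the corrections lie between -2.5 kcal/mol and -1.0 kcal/mol; the step told here stands inside that range. The class's rule gives a further step's reaction energy in free energy as its electronic reaction energy less 1.8 kcal/mol, and its margin is 0.8 kcal/mol, and at least four in five of the counted corrections lie that near the median; such a margin covers the correction alone and says nothing of how accurate either reaction energy is. This step by the count of molecules: -19.3 kcal/mol unchanged, against -21.3 kcal/mol from the calculation, a gap of 2.0 kcal/mol, inside the count's margin of 3.0 kcal/mol. With the class's median instead, -19.3 kcal/mol less 1.8 kcal/mol makes -21.1 kcal/mol, 0.2 kcal/mol away from the computed -21.3 kcal/mol, inside the class's margin of 0.8 kcal/mol; the nearer estimate is the class's.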